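What bonds change in the step `O=C(C(F)(F)F)[C:3]1=[CH:1][CH2:9]O[CH2:4]1>>O=C(C(F)(F)F)[c:3]1[cH:1][cH:9]o[cH:4]1.[H][H]`, and how high is its barrier?

The reactant `O=C([C:3]1=[CH:1][CH2:9]O[CH2:4]1)C(F)(F)F` has a ring of five atoms: C3, C1, C9, the oxygen and C4. C3 carries the trifluoroacetyl group, whose carbonyl carbon also bears the trifluoromethyl group. C1 carries one hydrogen and no other group. C3 and C1 share the one double bond of the ring. C9 and C4 are the two methylene carbons, and the ring oxygen lies between them. C4 is bonded directly to C3, the carbon with the trifluoroacetyl group, whereas C9 is two bonds away from C3, through C1. The reacting hydrogens are H9 on C9 and H4 on C4, one from each methylene carbon; the second hydrogen on each of these carbons stays where it is.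

The products are `O=C([c:3]1[cH:1][cH:9]o[cH:4]1)C(F)(F)F`, a furan with the trifluoroacetyl group on C3, and `[H][H]`, dihydrogen. Counting the hydrogens on the ring carbons of this furan gives one each on C1, C4 and C9. C9-H9 breaks and C4-H4 breaks, so two bonds break. H9-H4 is the one new bond that forms. The ring has to rearrange its double bonds to match: C9-C1 rises to a double bond, C3-C4 rises to a double bond, and C1-C3 drops to a single bond. All six changes belong to the same step. The trifluoroacetyl group keeps all its bonds, and the ring oxygen stays bonded to its two carbons. What remains is the height of the barrier for this step.

No structure was relaxed in a solvent: each number there rests on single points at the gas-phase geometries and is set against the gas phase; energies are electronic, at B3LYP-D3(BJ)/def2-SVP, the barrier counted from the minimum at the reactant end of the path; 0.5 kcal/mol or less counts as about the same. The calculation gives this step a barrier of 50.8 kcal/mol in the gas phase. In the conductor-like model acetonitrile raises the barrier by 0.7 kcal/mol and toluene raises it by 0.4 kcal/mol: the second counts as about the same as in the gas phase. In SMD acetonitrile raises the barrier by 0.8 kcal/mol and toluene raises it by 0.6 kcal/mol. The conductor-like model and SMD lie within 0.5 kcal/mol of each other in the barrier, for each solvent. By charge is meant the IAO charge. The named atoms are the ring carbons C1, C3, C4 and C9 and the hydrogens H9 and H4, and at them C9-H9 and C4-H4 break, H9-H4 forms, C9-C1 and C3-C4 rise to double bonds, and C1-C3 drops to a single bond. The named atoms bear 0.18 e less charge, whatever its sign, at the transition state than at the reactant end of the path. Take 100 steps computed alike whose named atoms bear over 0.10 e less charge, signs aside, at the transition state: acetonitrile in the conductor-like model lowers the barrier in 31 of them, leaves it about the same in 36 and raises it in 33; this step is among the 33 with the higher barrier; in SMD acetonitrile raises this step's barrier.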